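A: What happens along the path when these two partners react: `C/[N+:4]([CH2-:3])=[CH:1]/[C:8](C)=O.C/[CH:7]=[CH:2]\OC(F)(F)F>>C[N:4]1[CH2:3][C@@H:7](C)[C@@H:2](OC(F)(F)F)[C@@H:1]1[C:8](C)=O`?

B: Begin with the drawing, and take the two partners one at a time. The first is `[CH2-:3]/[N+:4](C)=[CH:1]\[C:8](C)=O`. Its central atom is N4, which carries a positive charge and a methyl group. N4 is bonded to C3, a methylene end with a negative charge. N4 is also joined by a double bond to C1, which bears one hydrogen. Next to C1 sits C8, a carbonyl carbon that also bears a methyl group. The second partner is `C/[CH:7]=[CH:2]\OC(F)(F)F`. Its double bond joins C2 and C7. C7 bears a methyl group and one hydrogen. C2 bears one hydrogen and an oxygen, and that oxygen carries a trifluoromethyl group.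

Now match the ends by their labels. In the product C1 is bonded to C2 and C3 is bonded to C7, so two bonds form: C1-C2 and C3-C7. C2-C7 and C1-N4 each drop to a single bond. The product as drawn holds a five-membered ring with one nitrogen in it. As drawn, from left to right, this step is a 1,3-dipolar cycloaddition of an azomethine ylide to an alkene. The transition state in the calculation is endo, with the methyl group on the alkene as the reference group, and has the C8 carbonyl group s-cis to the reacting C1-N4 double bond.

Two things stay open for the walk along the path: the place of the transition state and its height. Here are the terms for that walk. What follows is electronic energy at B3LYP-D3(BJ)/def2-SVP in the gas phase, with each barrier counted from the complex of the two partners, wherever nothing else is named. By bond order is meant the Wiberg bond order in the IAO basis, by charge the IAO charge.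

Take the distances C1-C2 and C3-C7: 1% into the stretch of the path in which the bonds change, the electronic energy at B3LYP-D3(BJ)/def2-SVP in the gas phase stands at 4.1 kcal/mol above the complex of the two partners; C1-C2 is 2.82 Å long (bond order 0.05), C3-C7 is 2.70 Å long (0.07).

Where does the transition state lie? The transition state is reached at 35% of the stretch of the path in which the bonds change.

And how far have the bond changes come there? Judged by how far the bond changes have come at the transition state, 31% on average (under 40% early, over 60% late), the transition state is early; the per cent of the stretch says where it lies on the way, which is another measure.

How high does the transition state stand? In the calculation the climb is a 10.8 kcal/mol barrier at B3LYP-D3(BJ)/def2-SVP in the gas phase, in electronic energy, above the complex of the two partners. Next to it stands a 13.7 kcal/mol barrier at ωB97M-V/def2-TZVP//B3LYP-D3(BJ)/def2-SVP in the gas phase, in electronic energy, above the complex of the two partners.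

Along the path the bonds change in one stage.

Return once more to C1-C2 and C3-C7: 96% into the stretch of the path in which the bonds change, the electronic energy at B3LYP-D3(BJ)/def2-SVP in the gas phase stands at 28.1 kcal/mol below the complex of the two partners; C1-C2 is 1.72 Å long (bond order 0.87), C3-C7 is 1.57 Å long (0.96).

From the point at 96% of that stretch the energy has 12.6 kcal/mol yet to fall to the minimum at the product end of the path. The step as a whole has a reaction energy of -40.7 kcal/mol at B3LYP-D3(BJ)/def2-SVP in the gas phase, in electronic energy, between the minima at the two ends of the path.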